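At the reactant end two molecules lie side by side with every bond still as drawn: `[BH3-:8][NH3+:5]` and `C[N:7]=[CH2:9]`. In the first, boron B8 carries a formal negative charge and the hydrogen H8, while its neighbour N5 carries a formal positive charge and the hydrogen H5. In the second, N7 and C9 are joined by a double bond, and N7 also bears a methyl group.

The products are `[BH2:8][NH2:5]` and `C[NH:7][CH3:9]`. Reading one side against the other shows what has to happen. H5 leaves N5 and ends on N7: H5-N5 breaks and H5-N7 forms. H8 leaves B8 and ends on C9: B8-H8 breaks and H8-C9 forms. C9-N7 drops to a single bond. Two hydrogens therefore cross from one molecule to the other, each to its own end of the double bond.

Several things are open. Do the two hydrogens travel in a single event? Where on the path does the energy reach its top? How high is that top, and where do the atoms stand once the transfer is over?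

To follow the bonds a yardstick is needed: charges are IAO charges and bond orders are Wiberg bond orders in the IAO basis. The energies need a convention as well: what follows is electronic energy at B3LYP-D3(BJ)/def2-SVP in the gas phase wherever nothing else is named, with each barrier counted from the complex of the two partners.

The question of a single event comes up at once, and the answer from the calculation is that along the path the bonds change in one stage. As for the two new bonds to the hydrogens, along the path H5-N7 and H8-C9 change together.

Where is the top of the path? On this, the transition state lies at 42% of the stretch of the path in which the bonds change. The thing to look at there is each hydrogen between the atom it leaves and the atom it goes to. In the computed structure, 42% into the stretch of the path in which the bonds change, the electronic energy at B3LYP-D3(BJ)/def2-SVP in the gas phase stands at 17.7 kcal/mol above the complex of the two partners; H5-N7 is 1.34 Å long (bond order 0.40), H8-C9 is 1.55 Å long (0.32), H5-N5 is 1.25 Å long (0.50), B8-H8 is 1.34 Å long (0.62). Each hydrogen is thus held from two sides, H5 by the two nitrogens and H8 by boron and carbon.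

How high is the climb? The saddle point corresponds to a barrier of 17.7 kcal/mol in electronic energy above the complex of the two partners at B3LYP-D3(BJ)/def2-SVP in the gas phase. A second energy on the same geometry yields a barrier of 22.5 kcal/mol in electronic energy above the complex of the two partners at ωB97M-V/def2-TZVP//B3LYP-D3(BJ)/def2-SVP in the gas phase.

What remains is the product end. There the points of interest are the contacts that H5 and H8 keep with N5 and B8, the lengths of their bonds to N7 and C9, and the energy of the pair of products against the complex from which the path set out. Close to the end of the path, 97% into the stretch of the path in which the bonds change, the electronic energy at B3LYP-D3(BJ)/def2-SVP in the gas phase stands at 14.0 kcal/mol below the complex of the two partners; H5-N7 is 1.02 Å long (bond order 0.88), H8-C9 is 1.12 Å long (0.87), H5-N5 is 2.01 Å long (0.04), B8-H8 is 1.91 Å long (0.07).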